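How high is the barrier of this step, and how far does the number differ from one level of theory to the next? The reaction as drawn is `[CH:4]#[N+:9][NH-:7].O=[N+]([O-])c1cccc([C:6]#[CH:5])c1>>O=[N+]([O-])c1cccc(-[c:6]2[nH:7][n:9][cH:4][cH:5]2)c1`. In the first reactant, C4 carries one hydrogen and a triple bond to N9, N9 carries the positive formal charge, and N7, bonded to N9, carries one hydrogen and the negative formal charge. In the second reactant, C5 is the terminal alkyne carbon with its hydrogen, and C6 stands on a benzene ring that has a nitro group meta to the alkyne. The step drawn here, read from left to right, is a 1,3-dipolar cycloaddition of a nitrile imine to an alkyne. C4-C5 and N7-C6 are the new bonds, and they close the five-membered ring of the product, with the nitrophenyl group on C6, next to the N-H of N7. At the saddle point the reacting atoms form a ring of five atoms.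

The saddle point and the minima on both sides were optimised at B3LYP-D3(BJ)/def2-SVP, and every other level here is a single point on those geometries. The setting, unless another is named: electronic energy, B3LYP-D3(BJ)/def2-SVP, the gas phase, with a barrier measured from the separated molecules. How high is the saddle point at the level of the geometry? The calculation gives a barrier that comes to 4.4 kcal/mol above the separated molecules, in electronic energy at B3LYP-D3(BJ)/def2-SVP in the gas phase. For the two sides of the step it finds a reaction energy of -110.9 kcal/mol between the separate, relaxed molecules of the two sides, in electronic energy at B3LYP-D3(BJ)/def2-SVP in the gas phase.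

What happens to these numbers with the dispersion term left out and the basis set kept? That level is B3LYP/def2-SVP. Its single point yields a barrier that comes to 9.5 kcal/mol above the separated molecules, in electronic energy at B3LYP/def2-SVP//B3LYP-D3(BJ)/def2-SVP in the gas phase. The same single point supplies a reaction energy of -105.5 kcal/mol between the separate, relaxed molecules of the two sides, in electronic energy at B3LYP/def2-SVP//B3LYP-D3(BJ)/def2-SVP in the gas phase. At B3LYP-D3(BJ)/def2-SVP, in electronic energy, the D3(BJ) dispersion term lowers the barrier, counted from the separated molecules, by 5.1 kcal/mol.

Another functional and another basis set come in the next single point. It yields a barrier that comes to 5.7 kcal/mol above the separated molecules, in electronic energy at M06-2X/6-31G(d)//B3LYP-D3(BJ)/def2-SVP in the gas phase. For the two sides there is a reaction energy of -116.6 kcal/mol between the separate, relaxed molecules of the two sides, in electronic energy at M06-2X/6-31G(d)//B3LYP-D3(BJ)/def2-SVP in the gas phase. Set against B3LYP-D3(BJ)/def2-SVP, M06-2X/6-31G(d)//B3LYP-D3(BJ)/def2-SVP raises the barrier, counted from the separated molecules, by 1.3 kcal/mol; both barriers are in electronic energy in the gas phase.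

The last single point again brings another functional and another basis set. Here the step has a barrier that comes to 5.6 kcal/mol above the separated molecules, in electronic energy at PBE0-D3(BJ)/def2-TZVP//B3LYP-D3(BJ)/def2-SVP in the gas phase. The two sides stand apart by a reaction energy of -115.2 kcal/mol between the separate, relaxed molecules of the two sides, in electronic energy at PBE0-D3(BJ)/def2-TZVP//B3LYP-D3(BJ)/def2-SVP in the gas phase. Set against B3LYP-D3(BJ)/def2-SVP, PBE0-D3(BJ)/def2-TZVP//B3LYP-D3(BJ)/def2-SVP raises the barrier, counted from the separated molecules, by 1.2 kcal/mol; both barriers are in electronic energy in the gas phase. Outside that comparison, ωB97M-V/def2-TZVP, which benchmarks usually find more accurate, gives this step a reaction energy of -111.6 kcal/mol on the same geometries.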